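`C[C:7]#[N+:9][O-:3].FC(F)(F)[N:5]=[CH2:2]>>C[C:7]1=[N:9][O:3][CH2:2][N:5]1C(F)(F)F`

`Cl[C:7]#[N+:9][O-:3].FC(F)(F)[N:5]=[CH2:2]>>FC(F)(F)[N:5]1[C:7](Cl)=[N:9][O:3][CH2:2]1`

As drawn, from left to right, either reaction is a 1,3-dipolar cycloaddition of a nitrile oxide to an imine.

The single change between the two structures is the group on C7: the methyl member has a methyl group there, the chloro member a chlorine atom. Every other atom is the same in both reactions. One reactant is a nitrile oxide: C7 is triply bonded to N9, which carries a formal positive charge and is singly bonded to O3, which carries a formal negative charge. The other reactant, common to both members, is an imine: N5 is doubly bonded to the methylene carbon C2 and carries a trifluoromethyl group. Two bonds form, C7-N5 and O3-C2, and as drawn no bond breaks. C7-N9 drops to a double bond, and N5-C2 drops to a single bond. The group that is changed stands directly on C7, an atom that gains a bond. The product of each member is a five-membered ring running through C7, N9, O3, C2 and N5, with no formal charges. In this ring C7 keeps its methyl group or chlorine atom, and C2 is a methylene unit linking O3 and N5.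

A barrier means, for both members, the height above the separated molecules; each structure is optimised at B3LYP-D3(BJ)/def2-SVP, and the harmonic frequencies are computed on it at the same level; gaps of 1.0 kcal/mol or less are left uncalled; the barriers are given at B3LYP-D3(BJ)/def2-SVP, in the gas phase, all of them; a free energy here means 298.15 K and an ideal gas at 1 atm for every molecule; two freely moving molecules have become one body at the saddle point, which trades translation and rotation for vibration, and the free energy counts this trade where the electronic energy does not. The barriers in electronic energy are 5.0 kcal/mol for the methyl member and 3.6 kcal/mol for the chloro member, a gap of 1.4 kcal/mol with the chloro member as the lower. The methyl member's barrier stands at 17.6 kcal/mol and the chloro member's at 17.8 kcal/mol in free energy: 0.2 kcal/mol apart, and so too close to call. With the change of the kind of energy the methyl member's barrier moves by +12.6 kcal/mol and the chloro member's by +14.2 kcal/mol; the chloro member's barrier less the methyl member's makes a gap of -1.4 kcal/mol before the change and of +0.2 kcal/mol after, a move of 1.6 kcal/mol. Among 70 counted pairs that 61 reactions of the class form, barriers move by 13.1 kcal/mol in the median, gaps by 0.8 kcal/mol, each taken without its sign; in eight of ten pairs the gap moves by 1.5 kcal/mol at most; the order that is called in electronic energy, in 59 pairs, stands in free energy in 46, is turned round in none and is too close to call in 13; the count takes in this pair too. Where a further pair of the class comes in, the gap in free energy is estimated as the gap in electronic energy, plus or minus 1.5 kcal/mol in eight cases of ten; the barriers themselves move at least twice as far: 13.1 kcal/mol in the median against 0.8 kcal/mol; what is counted is what the change of the kind of energy does to a pair's gap, not the error of the harmonic treatment. The gap of this pair moves by 1.6 kcal/mol, which lies beyond the 1.5 kcal/mol that covers eight cases of ten; the chloro member has the lower barrier in electronic energy; in free energy the two are too close to call.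

How often such an estimate holds was counted on some computed cases of the class; for further cases it may hold less often.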